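In `FC(F)(F)O[C:1](/[CH:2]=[CH:9]/CCCC[CH:3]=[CH2:8])=[CH2:7]>>FC(F)(F)O[C:1]1=[CH:2][C@H:9]2CCCC[C@@H:3]2[CH2:8][CH2:7]1`, two carbon-carbon bonds have to be made, C9-C3 and C7-C8, while C9-C2, C1-C7 and C3-C8 each drop to a single bond and C1-C2 rises to a double bond.

As drawn, from left to right, this step is an intramolecular Diels-Alder reaction.

The reactant can be read atom by atom. C1 carries the trifluoromethoxy group through its oxygen, and it is joined by a double bond to the methylene end C7 and by a single bond to C2. C2 is joined by a double bond to C9. From C9 a chain of four methylene groups runs to C3, which is joined by a double bond to the methylene end C8. Three carbon-carbon double bonds are drawn on the left and one on the right, where C1 still holds the trifluoromethoxy group.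

The product as drawn holds two six-membered rings that share one carbon-carbon bond. The shared bond is C9-C3. One ring runs through C1, C2, C9, C3, C8 and C7, and the other through C9, C3 and the four methylene groups of the chain.

The drawing leaves two things open: where the transition state lies along the path, and how high it stands. In what comes, energies are given in electronic energy at B3LYP-D3(BJ)/def2-SVP in the gas phase, unless something else is named, and a barrier is counted from the minimum at the reactant end of the path. Throughout, by bond order is meant the Wiberg bond order in the IAO basis. The path runs in one stage.

Where does the transition state lie? The transition state comes at 43% of the stretch of the path in which the bonds change. Judged by how far the bond changes have come, the transition state is early. In the optimised structure of the saddle point, the two atoms on C9 and C3 that lie in neither ring are on opposite sides of C9-C3, so the ring fusion is trans.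

How high is the barrier? The calculation gives a barrier of 16.6 kcal/mol in electronic energy above the minimum at the reactant end of the path at B3LYP-D3(BJ)/def2-SVP in the gas phase. Beside it stands a barrier of 22.3 kcal/mol in electronic energy above the minimum at the reactant end of the path at ωB97M-V/def2-TZVP//B3LYP-D3(BJ)/def2-SVP in the gas phase.

The atoms to watch along the path are the two pairs that become bonded, C9 with C3 and C7 with C8. For these two pairs, 50% into the stretch of the path in which the bonds change, the electronic energy at B3LYP-D3(BJ)/def2-SVP in the gas phase stands at 15.8 kcal/mol above the minimum at the reactant end of the path; C9-C3 is 2.25 Å long (bond order 0.41), C7-C8 is 2.17 Å long (0.48).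

The same pairs, C9 with C3 and C7 with C8, are the ones to read at the last point of the stretch. There, 100% into that stretch the energy stands at -29.4 kcal/mol; C9-C3 is 1.71 Å long (bond order 0.92), C7-C8 is 1.62 Å long (0.97).

At 100% of that stretch the path is not yet at its end: the energy there lies 16.6 kcal/mol above the minimum at the product end of the path. The step comes with a -46.0 kcal/mol reaction energy in electronic energy between the minima at the two ends of the path at B3LYP-D3(BJ)/def2-SVP in the gas phase.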